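Which bonds have to break, and which are new, in `C[Si](C)(C)O[C:5]1=[CH:1][CH2:3][N:2]=[N:8][C@H:4]1C>>C[Si](C)(C)O/[C:5](=[CH:4]\C)[CH:1]=[CH2:3].[N:8]#[N:2]`?

As drawn, from left to right, this step is a retro-Diels-Alder loss of dinitrogen from a 3,6-dihydropyridazine to a diene.

C4-N8 and C3-N2 are the two bonds that break, and with them both nitrogens leave the ring as one molecule. The reactant is a six-membered ring of four carbons and two adjacent nitrogens, and the two nitrogens share a double bond. On the product side stand two molecules: dinitrogen and an open-chain diene whose four-carbon backbone runs C4, C5, C1, C3. No two atoms that are unbonded in the reactant are bonded in the products; what is new lies in bonds already present. C4-C5 rises to a double bond and C1-C3 rises to a double bond, while C5-C1 drops to a single bond. N2-N8 rises to a triple bond. C5 bears the trimethylsilyloxy group, attached through its oxygen. C4 carries a methyl group and one hydrogen, and it is a stereocentre in the reactant as drawn; in the diene it is a doubly bonded carbon. C1 carries one hydrogen. C3 carries two hydrogens and is the methylene end of the diene.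

By reaction energy is meant the difference between the separate, relaxed molecules of the two sides; the comparison is of electronic energies in the gas phase; one set of geometries, optimised at B3LYP-D3(BJ)/def2-SVP, serves both levels.

For this step the calculation gives a reaction energy of -32.0 kcal/mol at B3LYP-D3(BJ)/def2-SVP and of -36.7 kcal/mol at ωB97M-V/def2-TZVP: a shift of -4.7 kcal/mol.

Among the 345 steps counted for this class, the shift has its median at -5.0 kcal/mol; -6.5 kcal/mol to -3.4 kcal/mol holds eight of ten; this step is among those counted and lies inside that span.

With a further step of this class in hand, take 5.0 kcal/mol off the value at B3LYP-D3(BJ)/def2-SVP, and the result estimates its reaction energy at ωB97M-V/def2-TZVP, usually to within 1.6 kcal/mol, that span's farthest reach from its median; that margin is on the change of level alone.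

Worked on this step, -32.0 kcal/mol less 5.0 kcal/mol makes -37.0 kcal/mol, against -36.7 kcal/mol at ωB97M-V/def2-TZVP, a gap of 0.3 kcal/mol, inside the margin.

How often such an estimate holds was counted on some computed cases of the class; for further cases it may hold less often.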